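Start with what sits on the reacting carbons. The ketene `CC[CH:8]=[C:4]=O` carries an ethyl group and one hydrogen on C8, while C4, the carbon that also bears the oxygen, has no hydrogen at all. The alkene `CCO[CH:3]=[CH2:7]` carries an ethoxy group, attached through its oxygen, and one hydrogen on C3, while C7 is a plain methylene end with two hydrogens. The right-hand side is one molecule, `CCO[C@H:3]1[C:4](=O)[C@H:8](CC)[CH2:7]1`.

As drawn, from left to right, this step is a [2+2] cycloaddition of a ketene with an alkene to a cyclobutanone.

The product side has two new carbon-carbon single bonds. C8-C7 forms between the ethyl-bearing carbon of the ketene and the methylene end of the alkene. C4-C3 forms between the oxygen-bearing carbon of the ketene and the ethoxy-bearing carbon of the alkene. In the ketene, C8-C4 drops to a single bond, and in the alkene, C3-C7 drops to a single bond. The ring of the product has four carbon atoms. C3 and C8 are both bonded to C4, which places the ethoxy group and the ethyl group on the two ring carbons flanking the ketone carbon, and C7 stands across the ring from C4. C3 and C8 are stereocentres in the product as drawn, each with a hydrogen still on it.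

Both reaction energies are differences between the separate, relaxed molecules of the two sides, product side less reactant side; throughout this class two molecules become one; geometries, harmonic frequencies and energies are all computed at B3LYP-D3(BJ)/def2-SVP in the gas phase. This step has an electronic reaction energy of -23.1 kcal/mol; with zero-point energy it stands at -19.4 kcal/mol: a correction of +3.7 kcal/mol. Zero-point energy is what vibrations hold even at absolute zero; where two molecules join, part of their translation and rotation turns into new vibrations, which add to the product side's zero-point energy. Taking every class together, over 22,029 computed steps in which two molecules become one, none larger than 28 non-hydrogen atoms, the median correction is +4.5 kcal/mol, four in five from +3.4 kcal/mol to +5.6 kcal/mol; a step of an unknown class can go by this: add 4.5 kcal/mol to its electronic reaction energy, give or take 1.1 kcal/mol. That count is mostly of cycloadditions, though, and a whole class of any kind can lie outside its margin. Set apart as this class, 85 counted steps show a median correction of +4.1 kcal/mol, with +3.5 kcal/mol to +5.0 kcal/mol for four in five; this step's own correction lies inside that range. With the class known, add 4.1 kcal/mol to a further step's electronic reaction energy to get the one with zero-point energy, with a margin of 0.9 kcal/mol, that range's farthest reach from its median; neither margin says how accurate a reaction energy is at this level: each measures the spread of the correction. The coarser rule, worked on this step, gives -18.6 kcal/mol where the calculation has -19.4 kcal/mol: 0.8 kcal/mol apart, inside the coarser rule's margin of 1.1 kcal/mol. The class's rule on this step: -23.1 kcal/mol plus 4.1 kcal/mol gives -19.0 kcal/mol, 0.4 kcal/mol from the computed -19.4 kcal/mol, inside the class's margin of 0.9 kcal/mol; here the class's rule comes nearer.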